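Question: for the fragmentation `C=[C:9](/[C:3](O)=[CH:4]\O)[C:1](C)(C)[CH3:8]>>C[C:1](C)=[CH2:8].C=[C:9]=[C:3](O)[CH2:4]O`, what did a blind forecast say about the barrier, the changing bonds and the position of the transition state, and what does the calculation give on each item?

The forecaster could see the drawn structures, the list of bonds that change, the level and the medium. It could see no energy, no length and no bond order. The reactant is `C=[C:9](/[C:3](O)=[CH:4]\O)[C:1](C)(C)[CH3:8]`. The products are `C[C:1](C)=[CH2:8]` and `C=[C:9]=[C:3](O)[CH2:4]O`. Read off the drawing, C1 is the quaternary carbon of a tert-butyl group and is bonded to C9. C8 is one of its methyl carbons and bears H8. C9 is bonded to C3, and C3 is doubly bonded to C4. Both C3 and C4 bear a hydroxyl group. Between the reactant and the products, C4-H8 forms, C8-H8 breaks and C1-C9 breaks. C1-C8 rises to a double bond, C3-C9 rises to a double bond, and C3-C4 drops to a single bond. The six atoms H8, C8, C1, C9, C3 and C4 make up the ring of reacting atoms.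

The forecaster pictured a single cyclic shift of six electrons, and it thought that no intermediate was needed. On the barrier, the forecaster reasoned that cleaving a carbon-carbon single bond to make a cumulated double bond would be costly. It expected some lowering from the tert-butyl group that gives up the hydrogen, and it expected the two remaining methyl groups to stabilise the developing double bond. The forecaster thought that the hydroxyl group on C3 would make C4 a better acceptor of the hydrogen. On the geometry, C1-C9 should be stretched beyond a normal single bond, in the forecaster's view. The hydrogen was expected to sit between its two carbons, with C8-H8 partly given up. On the position, the forecaster argued that the energy cost of the step should push the transition state toward the products, while it thought that the cyclic character of the shift would keep all bonds at intermediate extents. Weighing the two, the forecaster concluded that the transition state would be central.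

Now the geometry of the calculation. The saddle point shows 1.35 Å for C4-H8 and 1.41 Å for C8-H8 and 2.31 Å for C1-C9 at the transition state. On the two bonds to the hydrogen: C4-H8 at the transition state, 1.35 Å, is shorter than C8-H8, 1.41 Å. To say how much bonding is left, a convention is needed: bond orders are Wiberg bond orders in the IAO basis and charges are IAO charges, at B3LYP-D3(BJ)/def2-SVP on the data set's geometries. The calculation gives a bond order of 0.46 for C4-H8 at the transition state, a bond order of 0.44 for C8-H8 and a bond order of 0.35 for C1-C9. On the hydrogen transfer: C8-H8 and C4-H8 are about equally far along at the transition state. On the carbon-carbon bond: C1-C9 has made 64% of its change in bond order at the transition state. Over the whole set: the three forming and breaking bonds have made 56% of their change in bond order on average. The three bonds of the ring that only change order are described by a bond order of 1.41 for C1-C8, a bond order of 1.43 for C3-C9 and a bond order of 1.24 for C3-C4. The charges at the hydrogen and its donor carbon are 0.15 e on H8 and -0.37 e on C8.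

The energies come next, and for them: the level is B3LYP-D3/TZVP in the gas phase and the energies are given in electronic energy, unless something else is named; a barrier is counted from the reactant as the data set optimised it on its own. The energies are the RGD1 data set's own, at B3LYP-D3/TZVP; the set assigned the saddle point to this reaction with a trained classifier and reports no path followed from it at a DFT level; bond orders and charges are ours, at B3LYP-D3(BJ)/def2-SVP on the data set's geometries. For the forward direction the calculation gives a barrier of 66.5 kcal/mol in electronic energy at B3LYP-D3/TZVP in the gas phase (above the reactant as the data set optimised it on its own). For the two sides it gives a reaction energy of 31.6 kcal/mol in electronic energy at B3LYP-D3/TZVP in the gas phase (between the molecules of the two sides, each as the data set optimised it on its own). For the back reaction it gives a reverse barrier in electronic energy at B3LYP-D3/TZVP in the gas phase (above the separate products, each as the data set optimised it on its own) that comes to 34.9 kcal/mol.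

The verdicts, item by item. On the breaking bond to hydrogen: the blind forecast of 1.38 Å for C8-H8 at the transition state was 0.03 Å too short, which counts as a hit. On the breaking carbon-carbon bond: the forecast of 2.20 Å for C1-C9 was 0.11 Å too short, which counts as a hit. On the position of the saddle point: the blind forecast that the transition state would be central holds: the saddle point is central. On the barrier: the blind forecast of 48.0 kcal/mol for the barrier in electronic energy at B3LYP-D3/TZVP in the gas phase (above the reactant as the data set optimised it on its own) was 18.5 kcal/mol too low.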